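Look at the two molecules on the board today, `O=[C:7]1[CH2:8]/[C:4](=C\c2ccncc2)[O:9]1` and `O=[C:7]1[CH2:8]/[C:4](=C\OC(F)(F)F)[O:9]1`. What do you see? Each is a four-membered lactone ring with an exocyclic double bond. Go round the ring: the carbonyl carbon C7, the methylene carbon C8, then C4, which carries the exocyclic double bond, and O9, which closes the ring back onto C7. The one difference stands on the exocyclic carbon: a 4-pyridyl ring in one member, a trifluoromethoxy group in the other. That carbon is bonded to C4, an atom that changes its bonds.

Here is the step for the pyridyl member: `O=[C:7]1[CH2:8]/[C:4](=C\c2ccncc2)[O:9]1>>O=[C:7]=[O:9].C(c1ccncc1)=[C:4]=[CH2:8]`. C8-C7 breaks and O9-C4 breaks. The trifluoromethoxy member breaks the same two bonds. Carbon dioxide departs and an allene stays.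

What might you expect from these structures alone? The forecaster reasoned that positive character would develop at C4. It expected the pyridyl ring to delocalize that charge (a mistake, as this electron-poor ring is not conjugated with the orbital that empties at C4) and to stabilize the product side, which in its view should pull the transition state down. It reasoned that the trifluoromethoxy group would give little conjugative help. It expected the inductive pull of that group to work against the positive character at C4. The forecaster concluded that the 4-pyridyl member would have the lower barrier, and it guessed the size of the gap as well.

Unless something else is named, an energy here is an electronic energy at ωB97M-V/def2-TZVP on geometries from B3LYP-D3(BJ)/def2-SVP in the gas phase, and a barrier is counted from the reactant at its lowest located minimum. The blind forecast that the 4-pyridyl member would have the lower barrier holds: the barrier in electronic energy above the reactant at its lowest located minimum at ωB97M-V/def2-TZVP//B3LYP-D3(BJ)/def2-SVP in the gas phase for the 4-pyridyl member, 52.9 kcal/mol, is lower than that for the trifluoromethoxy member, 56.0 kcal/mol. As for the size of the gap, the blind forecast of 2.0 kcal/mol for the gap by which the 4-pyridyl member would lie below the other, both barriers taken in electronic energy above the reactant at its lowest located minimum at ωB97M-V/def2-TZVP//B3LYP-D3(BJ)/def2-SVP in the gas phase, came out 1.1 kcal/mol too small, which counts as a hit. In the calculation, the barrier in electronic energy above the reactant at its lowest located minimum at ωB97M-V/def2-TZVP//B3LYP-D3(BJ)/def2-SVP in the gas phase of the 4-pyridyl member lies 3.1 kcal/mol below that of the trifluoromethoxy member.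

Now go to the transition states. Bond orders are Wiberg bond orders in the IAO basis and charges are IAO charges, at B3LYP-D3(BJ)/def2-SVP. Start with the ring bond on C4, the atom next to the exocyclic carbon. Here O9-C4 at the transition state of the 4-pyridyl member, 2.09 Å, is longer than that bond at the transition state of the trifluoromethoxy member, 2.05 Å. Turn then to the carbonyl side of the ring, where C8-C7 at the transition state of the trifluoromethoxy member, 1.87 Å, is longer than that bond at the transition state of the 4-pyridyl member, 1.83 Å.

How evenly do the two bonds change? At the transition state of the 4-pyridyl member, C8-C7 is less advanced than O9-C4, and O9-C4 is further along than C8-C7 at the transition state of the trifluoromethoxy member. Where on the path do these saddle points sit? The transition state is late in both members. And where does the step end? The reaction energy in electronic energy between the separate, relaxed molecules of the two sides at ωB97M-V/def2-TZVP//B3LYP-D3(BJ)/def2-SVP in the gas phase for the trifluoromethoxy member, 0.9 kcal/mol, and that for the 4-pyridyl member, 0.2 kcal/mol, are about the same.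

Now the charges on the reacting atoms. Among them, the two members are about the same in the charge on C8, the charge on C7 and the charge on O9, all at the transition state. On C4 itself, the charge on C4 at the transition state of the trifluoromethoxy member, 0.15 e, is more negative than that at the transition state of the 4-pyridyl member, 0.23 e. Does the barrier go along with the charge on C4 in this pair?

In this pair the lower barrier in electronic energy above the reactant at its lowest located minimum at ωB97M-V/def2-TZVP//B3LYP-D3(BJ)/def2-SVP in the gas phase goes with the more positive charge on C4 at the transition state.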